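The bonds to look at in `Clc1cccc([C:5]2=[CH:7][C@@H:1]3O[C@H:8]2[CH:9]=[CH:4]3)c1>>Clc1cccc(-[c:5]2[cH:7][cH:1]o[cH:8]2)c1.[CH:4]#[CH:9]` are C1-C4 and C8-C9, and both have to break. The step drawn here, read from left to right, is a retro-Diels-Alder loss of an alkyne from a 7-oxanorbornadiene to a furan.

The left side holds one molecule, a bicycle with C1 and C8 as its two bridgeheads. Three bridges join them: the ring oxygen, the C7-C5 double bond and the C9-C4 double bond. Each bridgehead carries one hydrogen, and so do C7, C9 and C4. C5 carries the aryl group, a phenyl ring with its chlorine meta to the link. The right side holds two molecules. One is the furan, a five-membered ring with one oxygen. In it, C1 and C8 are the two carbons next to the oxygen, each with one hydrogen, and the aryl group on C5 sits beside C8. The other is acetylene, built from C4 and C9 with one hydrogen on each. The step joins no two atoms that were apart on the left. In the furan drawn with alternating bonds, C1-C7 rises to a double bond, C5-C8 rises to a double bond and C7-C5 drops to a single bond. C9-C4 rises to a triple bond.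

The comparison is of electronic energies in the gas phase; the two levels differ in how the energy is computed, not in the structures: the geometries are those of B3LYP-D3(BJ)/def2-SVP; a reaction energy is the difference between the separate, relaxed molecules of the two sides. This step's reaction energy is 15.2 kcal/mol at B3LYP-D3(BJ)/def2-SVP and 10.9 kcal/mol at B3LYP-D3(BJ)/def2-TZVP: the reaction energy shifts by -4.3 kcal/mol. Within the class, over 242 counted steps, the shift has a median of -4.5 kcal/mol, eight of ten from -6.1 kcal/mol to -3.8 kcal/mol; this step is among those counted and lies inside that span. For a further step of this class, the reaction energy at B3LYP-D3(BJ)/def2-TZVP is estimated as the one at B3LYP-D3(BJ)/def2-SVP less 4.5 kcal/mol, allowing 1.6 kcal/mol, that span's farthest reach from its median; such a margin covers the move from one level to the other and says nothing of the error left at the second. On this step: 15.2 kcal/mol less 4.5 kcal/mol gives 10.7 kcal/mol, against 10.9 kcal/mol at B3LYP-D3(BJ)/def2-TZVP, a gap of 0.2 kcal/mol, inside the margin.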